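`[CH:4]#[N+:8][CH2-:5].CO/[CH:1]=[CH:9]/C>>CO[C@H:1]1[CH:4]=[N:8][CH2:5][C@@H:9]1C`

`[CH:4]#[N+:8][CH2-:5].C/[CH:1]=[CH:9]/C>>C[C@@H:1]1[CH:4]=[N:8][CH2:5][C@H:9]1C`

The pair shown is made of two reactions of a single class: from left to right as drawn, a 1,3-dipolar cycloaddition of a nitrile ylide to an alkene each time.

The single change between the two structures is the group on C1: a methoxy group in the methoxy member, a methyl group in the methyl member. On the left-hand side of each reaction stand two molecules: the nitrile ylide, with the chain C4, N8, C5, and an alkene with its double bond between C1 and C9. The ylide carries a positive formal charge on N8 and a negative one on C5. On the right-hand side stands one molecule, a five-membered ring of C1, C4, N8, C5 and C9, free of formal charges. Two bonds are new there: C4-C1 and C5-C9 form. C1-C9 drops to a single bond, and the carbon-nitrogen triple bond of the ylide is a double bond in the ring. On each side the changed group stands directly on C1, an atom whose bonds change: an alkene carbon on the left, a ring carbon between C4 and C9 on the right.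

The reaction energies compared come from the single level B3LYP-D3(BJ)/def2-SVP, for the gas phase; neither kind of energy has structures of its own: structures and harmonic frequencies are those of B3LYP-D3(BJ)/def2-SVP; lower means further towards the negative; at 1.0 kcal/mol or less apart, two reaction energies are too close to call; one definition serves both members: right-hand side less left-hand side, taken between the separate, relaxed molecules of the two sides; the conditions behind a free energy are an ideal gas at 1 atm for each molecule, and 298.15 K; a product that is one molecule has less free motion than the two reactants had, and only the free energy counts that loss of entropy.

Taken in electronic energy, the reaction energy is -64.3 kcal/mol in the methoxy member's case and -68.7 kcal/mol in the methyl member's; the two differ by 4.4 kcal/mol, with the methyl member the lower.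

For the reaction energy in free energy the calculation returns -45.9 kcal/mol for the methoxy member and -49.7 kcal/mol for the methyl member: a difference of 3.8 kcal/mol, and the methyl member lies lower.

The methyl member's reaction energy less the methoxy member's equals the energy of an exchange on paper, in which the methyl member's reaction runs forwards and the methoxy member's backwards.

The shifts from electronic energy to free energy are +18.4 kcal/mol (the methoxy member) and +19.0 kcal/mol (the methyl member): the difference goes from -4.4 kcal/mol to -3.8 kcal/mol, a change of 0.6 kcal/mol.

For 149 pairs from 176 reactions of the class, the median sizes are 19.3 kcal/mol for the shift of a reaction energy and 0.6 kcal/mol for the change of a difference; in eight pairs out of ten the change stays at 1.0 kcal/mol or less; for the 115 pairs that can be ranked in electronic energy, the ranking in free energy is the same in 103, reversed in none and too close to call in 12; this pair was itself counted.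

Given a further pair from this class, carry the difference in electronic energy over unchanged; eight times out of ten the difference in free energy lies within 1.0 kcal/mol of that; of the 115 ranked pairs the ranking survives in 103; the 0.6 kcal/mol of a difference compares with 19.3 kcal/mol for a reaction energy on its own: at least double; the 1.0 kcal/mol reflects how the differences scatter, not how accurate the harmonic treatment is.

This pair's own difference changes by 0.6 kcal/mol between the two settings, within the rule's 1.0 kcal/mol; the ranking is the same both times: the methyl member lies lower in electronic energy and in free energy.

How often such an estimate holds was counted on some computed cases of the class; for further cases it may hold less often.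

On the same geometries the more reliable ωB97M-V/def2-TZVP gives electronic reaction energies of -71.4 kcal/mol for the methoxy member and -74.9 kcal/mol for the methyl member.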